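`Cl[C:10]1=[C:2](C2CC2)[O:9][C:1](=[O:3])[C:8]1=[O:5]`

Notes to self, so I can find this saddle point again. The ring has five atoms: C1, C8, C10, C2 and O9. C10 carries the chlorine and C2 carries the cyclopropyl group. C1 and C8 are neighbouring carbonyl carbons, with O3 on C1 and O5 on C8, and O9 links C1 to C2. Both carbonyl groups sit on the side of the ring away from the cyclopropyl group, and the chlorine stands next to C8.

The step as drawn: `Cl[C:10]1=[C:2](C2CC2)[O:9][C:1](=[O:3])[C:8]1=[O:5]>>[O+:3]#[C-:1].Cl[C:10]([C:2](C1CC1)=[O:9])=[C:8]=[O:5]`

The step drawn here, read from left to right, is a loss of carbon monoxide from a furan-2,3-dione to an alpha-oxoketene.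

Reading the drawing bond by bond: O9-C1 breaks and C1-C8 breaks, which are the two ring bonds on either side of C1. C1 leaves with O3, and C1-O3 rises to the triple bond of carbon monoxide. In the open chain, O9-C2 rises to a double bond, C10-C2 drops to a single bond and C8-C10 rises to a double bond. The chlorine stays on C10 and the cyclopropyl group stays on C2.

The saddle point and the minima on both sides were optimised at B3LYP-D3(BJ)/def2-SVP in the gas phase. Every other level in these notes is a single point on those geometries.

Open questions: how high is the saddle point above the ring, how far does that number differ from level to level, and what does the reaction energy come to at each level?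

Barriers are counted from the reactant at its lowest located minimum; unless something else is named they are given in electronic energy, in the gas phase, at B3LYP-D3(BJ)/def2-SVP.

Shifts come before barriers, one level at a time. The opening level keeps the functional of the geometry's own level and changes the basis set.

Going from B3LYP-D3(BJ)/def2-SVP to B3LYP-D3(BJ)/def2-TZVP//B3LYP-D3(BJ)/def2-SVP, in electronic energy in the gas phase, lowers the barrier, counted from the reactant at its lowest located minimum, by 2.8 kcal/mol.

The next level keeps that basis set and changes the functional.

Going from B3LYP-D3(BJ)/def2-SVP to PBE0-D3(BJ)/def2-TZVP//B3LYP-D3(BJ)/def2-SVP, in electronic energy in the gas phase, raises the barrier, counted from the reactant at its lowest located minimum, by 5.5 kcal/mol.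

Two levels remain, each with another functional and another basis set.

Going from B3LYP-D3(BJ)/def2-SVP to M06-2X/6-31G(d)//B3LYP-D3(BJ)/def2-SVP, in electronic energy in the gas phase, raises the barrier, counted from the reactant at its lowest located minimum, by 2.4 kcal/mol.

Going from B3LYP-D3(BJ)/def2-SVP to ωB97X-D/6-311+G(d,p)//B3LYP-D3(BJ)/def2-SVP, in electronic energy in the gas phase, raises the barrier, counted from the reactant at its lowest located minimum, by 1.4 kcal/mol.

Now the barriers themselves, in that same order, with the geometry's own level at the head. The calculation starts from a barrier in electronic energy above the reactant at its lowest located minimum at B3LYP-D3(BJ)/def2-SVP in the gas phase that comes to 30.9 kcal/mol. Next comes a barrier in electronic energy above the reactant at its lowest located minimum at B3LYP-D3(BJ)/def2-TZVP//B3LYP-D3(BJ)/def2-SVP in the gas phase that comes to 28.2 kcal/mol. After that stands a barrier in electronic energy above the reactant at its lowest located minimum at PBE0-D3(BJ)/def2-TZVP//B3LYP-D3(BJ)/def2-SVP in the gas phase that comes to 36.4 kcal/mol. The row goes on with a barrier in electronic energy above the reactant at its lowest located minimum at M06-2X/6-31G(d)//B3LYP-D3(BJ)/def2-SVP in the gas phase that comes to 33.4 kcal/mol. Closing it is a barrier in electronic energy above the reactant at its lowest located minimum at ωB97X-D/6-311+G(d,p)//B3LYP-D3(BJ)/def2-SVP in the gas phase that comes to 32.3 kcal/mol.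

Last question: what separates the ring from carbon monoxide plus the alpha-oxoketene? The same order of levels applies here. The computed row opens with a 25.6 kcal/mol reaction energy in electronic energy between the separate, relaxed molecules of the two sides at B3LYP-D3(BJ)/def2-SVP in the gas phase. Next comes a 19.8 kcal/mol reaction energy in electronic energy between the separate, relaxed molecules of the two sides at B3LYP-D3(BJ)/def2-TZVP//B3LYP-D3(BJ)/def2-SVP in the gas phase. After that stands a 29.6 kcal/mol reaction energy in electronic energy between the separate, relaxed molecules of the two sides at PBE0-D3(BJ)/def2-TZVP//B3LYP-D3(BJ)/def2-SVP in the gas phase. The row goes on with a 24.4 kcal/mol reaction energy in electronic energy between the separate, relaxed molecules of the two sides at M06-2X/6-31G(d)//B3LYP-D3(BJ)/def2-SVP in the gas phase. Closing it is a 20.3 kcal/mol reaction energy in electronic energy between the separate, relaxed molecules of the two sides at ωB97X-D/6-311+G(d,p)//B3LYP-D3(BJ)/def2-SVP in the gas phase.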